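Question: how does the formyl group of `C=C(C=O)/C(C)=C/O` travel along the carbon chain to give `C=C=C(C)[C@@H](O)C=O`, and how high is the barrier?

Start with the groups on the reacting atoms, as labelled in `C=[C:3]([CH:8]=O)/[C:7](C)=[CH:2]/O`. C3 carries the formyl group, whose carbon is C8, and also a terminal methylene group. C7 sits next to C3, bears a methyl group, and is joined by a double bond to C2. C2 holds the hydroxyl group. In the product `C=[C:3]=[C:7](C)[C@@H:2](O)[CH:8]=O` the formyl carbon stands on C2. So C3-C8 breaks and C2-C8 forms. C7-C2 drops to a single bond, and C7-C3 rises to a double bond, which leaves C3 with two double bonds in a row. At the transition state the reacting atoms C2, C7, C3 and C8 form a ring of four atoms.

What would one expect from the structures alone? The forecaster mistook the hydroxyl-bearing carbon for the enol's nucleophilic end, which is really C7, and so reasoned that C2 would push electron density toward the migrating formyl carbon, and that this should ease a four-centre shift that would otherwise be costly. It reasoned that C8 would still have only partial bonds to both ends at the top, and that exchanging the conjugated reactant for an allene with an unconjugated aldehyde should cost energy. The forecaster judged the reactant to be the stabler side, so the transition state should come late. The forecaster thought that C8 would have to lift away from C3 before it could reach C2, so that the old bond should change before the new one. It expected no hidden intermediate, with the motion of C8 and the shift of the double bond coupled in one continuous stage.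

Now follow the path from the reactant end. Two conventions are needed: what follows is electronic energy at B3LYP-D3(BJ)/def2-SVP in the gas phase wherever nothing else is named, with each barrier counted from the minimum at the reactant end of the path, and the charges are IAO charges and the bond orders are of Wiberg's kind, in the IAO basis. Look at the two bonds to C8 on the way up: 49% into the stretch of the path in which the bonds change, the electronic energy at B3LYP-D3(BJ)/def2-SVP in the gas phase stands at 52.7 kcal/mol above the minimum at the reactant end of the path; C2-C8 is 2.13 Å long (bond order 0.19), C3-C8 is 1.55 Å long (0.90). The top of the path is the next thing to locate. There the calculation finds a 69.9 kcal/mol barrier in electronic energy above the minimum at the reactant end of the path at B3LYP-D3(BJ)/def2-SVP in the gas phase. On the same geometries the second method gives a 66.4 kcal/mol barrier in electronic energy above the minimum at the reactant end of the path at ωB97M-V/def2-TZVP//B3LYP-D3(BJ)/def2-SVP in the gas phase. As to the height, the blind forecast of 38.0 kcal/mol for the barrier in electronic energy above the minimum at the reactant end of the path at B3LYP-D3(BJ)/def2-SVP in the gas phase lies 31.9 kcal/mol under the calculated value. The place of the summit is counted in the same way as the points of the path: the transition state comes at 69% of the stretch of the path in which the bonds change. The blind forecast that the transition state would be late does not hold: judged by how far the bond changes have come, the transition state is central.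

Beyond the summit the thing to check is where C8 ends up, so look at the same two bonds near the product end: 99% into the stretch of the path in which the bonds change, the electronic energy at B3LYP-D3(BJ)/def2-SVP in the gas phase stands at 39.7 kcal/mol above the minimum at the reactant end of the path; C2-C8 is 1.53 Å long (bond order 0.92), C3-C8 is 2.34 Å long (0.09).

Two questions remain. Does the path have any pause between its ends? The blind forecast that the path would run in one stage holds: the path has a single stage. And the sequence of the two bonds to C8? Here C2-C8 is half changed at 64% of the stretch of the path in which the bonds change, while C3-C8 is half changed at 71% of that stretch. On that sequence, the blind forecast that C3-C8 would change before C2-C8 along the path has the numbers leaning against it: they put C2-C8 ahead, though not by enough on every measure for a firm call.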